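`FC(F)(F)[C:7]#[N+:4][S-:1].C[C:3](C)=[N:6]C(F)(F)F`

Two bonds have to be made in this step, C7-C3 and S1-N6, and the reaction as drawn is `FC(F)(F)[C:7]#[N+:4][S-:1].C[C:3](C)=[N:6]C(F)(F)F>>C[C:3]1(C)[C:7](C(F)(F)F)=[N:4][S:1][N:6]1C(F)(F)F`. No bond is drawn as cut: every atom of the two partners ends up in one molecule. On the left, `FC(F)(F)[C:7]#[N+:4][S-:1]` carries a trifluoromethyl group on C7, and C7 is triple-bonded to N4, which bears the formal plus charge, with S1 at the end of the chain bearing the formal minus charge. The other partner, `C[C:3](C)=[N:6]C(F)(F)F`, has two methyl groups on C3, a double bond from C3 to N6, and a trifluoromethyl group on N6. So C7 has to meet C3, and S1 has to meet N6. C3-N6 drops to a single bond, and C7-N4, drawn triple on the left, is drawn double on the right. The product `C[C:3]1(C)[C:7](C(F)(F)F)=[N:4][S:1][N:6]1C(F)(F)F` has a five-membered ring. Its sulfur, S1, is bonded to both N4 and N6, and C3 keeps its two methyl groups while bonded to C7, which keeps its trifluoromethyl group. Both trifluoromethyl groups and both methyl groups come through as drawn.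

The step drawn here, read from left to right, is a 1,3-dipolar cycloaddition of a nitrile sulfide to an imine. This way round is computed here as a rival to the other one; whether partners of these two kinds take it in an experiment is not said here.

Reading this calculation as a synthetic chemist, I want three plain things: the place of the transition state, its height, and how far the new bonds have come on the way. What follows is electronic energy at B3LYP-D3(BJ)/def2-SVP in the gas phase wherever nothing else is named, with each barrier counted from the complex of the two partners. The charges are IAO charges and the bond orders are of Wiberg's kind, in the IAO basis.

Where does the transition state lie? The transition state comes at 39% of the stretch of the path in which the bonds change. How high does it stand? The calculation finds a barrier of 15.1 kcal/mol in electronic energy above the complex of the two partners at B3LYP-D3(BJ)/def2-SVP in the gas phase. Beside that stands a barrier of 18.0 kcal/mol in electronic energy above the complex of the two partners at ωB97M-V/def2-TZVP//B3LYP-D3(BJ)/def2-SVP in the gas phase. How far have the two forming bonds come there, counted by bond order? The two forming bonds have made 33% of their change in bond order at the transition state, on average: by that measure (under 40% early, over 60% late) it is early; where it lies on the way, in per cent of the stretch, is another measure.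

How do C7-C3 and S1-N6 stand on the other side of the transition state? At 51% of the stretch of the path in which the bonds change the electronic energy at B3LYP-D3(BJ)/def2-SVP in the gas phase is 12.7 kcal/mol above the complex of the two partners, with C7-C3 at 1.94 Å (bond order 0.58), S1-N6 at 2.47 Å (0.42). Then, for C7-C3 and S1-N6 again, at 100% of that stretch the energy is -18.1 kcal/mol, with C7-C3 at 1.56 Å (bond order 0.94), S1-N6 at 1.96 Å (0.82).

At 100% of that stretch the path is not yet at its end: the energy there lies 7.2 kcal/mol above the minimum at the product end of the path. Next comes a reaction energy of -25.3 kcal/mol in electronic energy between the minima at the two ends of the path at B3LYP-D3(BJ)/def2-SVP in the gas phase. B3LYP-D3(BJ)/def2-SVP puts this step's reaction energy too high: on the same geometries ωB97M-V/def2-TZVP gives -37.0 kcal/mol.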